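The forecaster thought at once of a methyl group shifting between two neighbouring atoms. Look at the drawings yourself. The reactant is `C/C(N)=[N+:1](/[O-:4])[CH3:9]`, and the product is `C/C(N)=[N:1]/[O:4][CH3:9]`. In the reactant the methyl carbon C9 is bonded to N1, which bears a formal positive charge, and O4 next to it bears a formal negative charge. In the product C9 is bonded to O4, and both formal charges are gone. So C9-O4 forms and C9-N1 breaks, and the three reacting atoms make a ring of three at the saddle point.

What would that ring look like? The forecaster pictured a tight arrangement with the methyl carbon partly bonded to both heteroatoms at once. The forecaster reasoned that the two partial bonds share the migrating carbon symmetrically, so both should be stretched to nearly the same extent. It expected the bond to nitrogen to be a little shorter than the bond to oxygen. The transition state should then be central, in the forecaster's view.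

And how high would the barrier be? The forecaster argued that methyl is a poor migrating group, since it was thought to have no lone pair and no pi system to support the bridged arrangement. It reasoned that the short distance between nitrogen and oxygen would force a severe angle at the bridging carbon. The forecaster judged that the amino group would make the nitrogen somewhat unwilling to let the methyl group go. The forecaster concluded that the shift should be very costly, even though it expected the product to be the stabler side.

Now to the calculation, and geometry comes before energy. At the saddle point it gives C9-O4 at 1.89 Å and C9-N1 at 1.82 Å at the transition state. How much bonding sits in those distances? A word on definitions: the charges are IAO charges and the bond orders are of Wiberg's kind, in the IAO basis, at B3LYP-D3(BJ)/def2-SVP on the data set's geometries. The calculation gives C9-O4 with a bond order of 0.41 at the transition state and C9-N1 with a bond order of 0.49. On how much each has changed: C9-O4 has made 39% of its change in bond order, and C9-N1 has made 50% of its change in bond order. For the pair, on average the two forming and breaking bonds stand at 45% of their change in bond order. The charges you find there are -0.10 e on N1, -0.15 e on C9 and -0.52 e on O4.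

Next the energies, and you need the convention for them: unless something else is named, an energy here is an electronic energy at B3LYP-D3/TZVP in the gas phase, and a barrier is counted from the reactant as the data set optimised it on its own. The saddle point and the energies, at B3LYP-D3/TZVP, come from the RGD1 data set, which assigned the saddle point to this reaction with a trained classifier and reports no path followed from it at a DFT level; ours, on the data set's geometries, are the bond orders and charges, at B3LYP-D3(BJ)/def2-SVP. How high is the climb? The calculation gives a 66.6 kcal/mol barrier in electronic energy at B3LYP-D3/TZVP in the gas phase (above the reactant as the data set optimised it on its own). Between the two sides it gives a -6.1 kcal/mol reaction energy in electronic energy at B3LYP-D3/TZVP in the gas phase (between the molecules of the two sides, each as the data set optimised it on its own). For the way back it gives a 72.7 kcal/mol reverse barrier in electronic energy at B3LYP-D3/TZVP in the gas phase (above the product as the data set optimised it on its own).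

Now go through the items one at a time. On the new bond to oxygen: the blind forecast of 1.98 Å for C9-O4 at the transition state is 0.09 Å longer than the calculated value and counts as a hit. On the bond to nitrogen: the forecast of 1.92 Å for C9-N1 is 0.10 Å longer than the calculated value and counts as a hit. On the position of the saddle point: the blind forecast that the transition state would be central holds: this is a central transition state. On the barrier: the blind forecast of 57.0 kcal/mol for the barrier in electronic energy at B3LYP-D3/TZVP in the gas phase (above the reactant as the data set optimised it on its own) lies 9.6 kcal/mol under the calculated value.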